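`CS[C:4](=[S:2])[O:1][CH2:8]/[CH:9]=[CH:3]/c1cccc(C(F)(F)F)c1`

Six atoms make up the ring in which the bonds change, S2, C4, O1, C8, C9 and C3, and the labels stand in `CS[C:4](=[S:2])[O:1][CH2:8]/[CH:9]=[CH:3]/c1cccc(C(F)(F)F)c1>>CS[C:4]([S:2][C@@H:3](c1cccc(C(F)(F)F)c1)[CH:9]=[CH2:8])=[O:1]`. As drawn, from left to right, this step is a [3,3] rearrangement of an O-allylic thiono compound to the S-allylic thiolo compound, drawn as one step. Going round that ring, the drawing demands this much: S2-C3 forms and O1-C8 breaks. In the same step, C4-O1 rises to a double bond, S2-C4 drops to a single bond, C8-C9 rises to a double bond and C9-C3 drops to a single bond. At the saddle point these six atoms lie in a boat, roughly as in the boat form of cyclohexane, not as in its chair form.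

What has to be known before anyone quotes a height for this saddle point? Which kind of energy is meant? From which zero is it counted? Does a change of either move the number, and in which direction?

First the terms of the count: the level is ωB97M-V/def2-TZVP//B3LYP-D3(BJ)/def2-SVP in the gas phase, the energies are given in electronic energy and a barrier is counted from the reactant at its lowest located minimum, unless something else is named. For the bare electronic energy, the calculation finds a barrier of 29.9 kcal/mol in electronic energy above the reactant at its lowest located minimum at ωB97M-V/def2-TZVP//B3LYP-D3(BJ)/def2-SVP in the gas phase.

What happens once zero-point energy enters? The saddle point then has a barrier of 28.1 kcal/mol in electronic energy with zero-point energy above the reactant at its lowest located minimum at ωB97M-V/def2-TZVP//B3LYP-D3(BJ)/def2-SVP in the gas phase. And with enthalpy? Next comes a barrier of 27.9 kcal/mol in enthalpy above the reactant at its lowest located minimum at ωB97M-V/def2-TZVP//B3LYP-D3(BJ)/def2-SVP in the gas phase.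

Free energy is the next question, and here the calculation has a barrier of 29.8 kcal/mol in free energy (harmonic, 1 atm) above the reactant at its lowest located minimum at ωB97M-V/def2-TZVP//B3LYP-D3(BJ)/def2-SVP in the gas phase. How far does this kind of energy stand from the electronic one? Going from electronic energy to free energy (harmonic, 1 atm) at B3LYP-D3(BJ)/def2-SVP in the gas phase moves the barrier, counted from the reactant at its lowest located minimum, by 0.1 kcal/mol: the two values count as about the same.

The softest vibrations can be handled another way. In the treatment of low modes after Grimme, the entropy of each vibration lies between that of a harmonic oscillator and that of a free rotor, the softer the vibration the closer to the rotor, while zero-point energy and enthalpy stay harmonic. With that treatment the count arrives at a barrier of 29.1 kcal/mol in free energy (low modes after Grimme, 1 atm) above the reactant at its lowest located minimum at ωB97M-V/def2-TZVP//B3LYP-D3(BJ)/def2-SVP in the gas phase. Going from electronic energy to free energy (low modes after Grimme, 1 atm) at B3LYP-D3(BJ)/def2-SVP in the gas phase moves the barrier, counted from the reactant at its lowest located minimum, by 0.8 kcal/mol: the two values count as about the same.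

One setting remains, the standard state. The harmonic treatment now comes to a barrier of 29.8 kcal/mol in free energy (harmonic, 1 M) above the reactant at its lowest located minimum at ωB97M-V/def2-TZVP//B3LYP-D3(BJ)/def2-SVP in the gas phase. The treatment after Grimme comes to a barrier of 29.1 kcal/mol in free energy (low modes after Grimme, 1 M) above the reactant at its lowest located minimum at ωB97M-V/def2-TZVP//B3LYP-D3(BJ)/def2-SVP in the gas phase.

From where, then, is all this counted? Every barrier so far starts at the reactant at its lowest located minimum. The minimum at the reactant end of the path is a starting point of its own, and from there the calculation has a barrier of 29.9 kcal/mol in electronic energy above the minimum at the reactant end of the path at ωB97M-V/def2-TZVP//B3LYP-D3(BJ)/def2-SVP in the gas phase.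

Where does the step lead? The path ends with a -6.3 kcal/mol reaction energy in electronic energy between the minima at the two ends of the path at ωB97M-V/def2-TZVP//B3LYP-D3(BJ)/def2-SVP in the gas phase. It also carries a -4.0 kcal/mol reaction energy in electronic energy between the minima at the two ends of the path at B3LYP-D3(BJ)/def2-SVP in the gas phase.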